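How high is the barrier of this step, and how far does the number differ from one level of theory to another?

Let's begin with the groups on the reacting atoms in `C1CC1[NH+:3](C1CC1)[BH3-:5].O=[C:9]=[O:2]>>C1CC1[N:3](C1CC1)[BH2:5].O=[CH:9][OH:2]`. On the left, N3 carries two cyclopropyl groups, the hydrogen H3 and the boron B5, and it bears a formal plus charge. B5 bears a formal minus charge and carries H5 and two further hydrogens. The other molecule is carbon dioxide, with C9 between O2 and a second oxygen.

Now read the labels across the arrow. H3-N3 and B5-H5 break, while H3-O2 and H5-C9 form. C9-O2 drops to a single bond. On the right, N3 still holds both cyclopropyl groups and stays bonded to B5, and B5 keeps two hydrogens. As drawn, from left to right, this step is a transfer of two hydrogens from an amine borane to carbon dioxide.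

The drawing leaves two questions open, and you can keep them in front of you as we go. What does it cost to reach the saddle point from the separated molecules? And how far does that cost differ when the level of theory changes?

Here is how the calculation is organised. The saddle point and the minima on both sides were optimised at B3LYP-D3(BJ)/def2-SVP in the gas phase, and every other level below is a single point on those geometries. Energies are given in electronic energy at B3LYP-D3(BJ)/def2-SVP in the gas phase, unless something else is named, and a barrier is counted from the separated molecules.

We start with the level of the geometry itself, where the step has a barrier of 12.6 kcal/mol in electronic energy above the separated molecules at B3LYP-D3(BJ)/def2-SVP in the gas phase. Keep that value in mind, because each shift below is set against it. For the two sides, the calculation gives a reaction energy in electronic energy between the separate, relaxed molecules of the two sides at B3LYP-D3(BJ)/def2-SVP in the gas phase that comes to -1.7 kcal/mol.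

The first single point keeps the same functional and changes only the basis set. Here the step has a barrier of 17.3 kcal/mol in electronic energy above the separated molecules at B3LYP-D3(BJ)/def2-TZVP//B3LYP-D3(BJ)/def2-SVP in the gas phase. Set against B3LYP-D3(BJ)/def2-SVP, B3LYP-D3(BJ)/def2-TZVP//B3LYP-D3(BJ)/def2-SVP raises the barrier, counted from the separated molecules, by 4.7 kcal/mol, both in electronic energy in the gas phase. Beside that barrier stands a reaction energy in electronic energy between the separate, relaxed molecules of the two sides at B3LYP-D3(BJ)/def2-TZVP//B3LYP-D3(BJ)/def2-SVP in the gas phase that comes to -0.9 kcal/mol.

Next, keep that basis set and change the functional. The step now has a barrier of 15.3 kcal/mol in electronic energy above the separated molecules at PBE0-D3(BJ)/def2-TZVP//B3LYP-D3(BJ)/def2-SVP in the gas phase. Set against B3LYP-D3(BJ)/def2-SVP, PBE0-D3(BJ)/def2-TZVP//B3LYP-D3(BJ)/def2-SVP raises the barrier, counted from the separated molecules, by 2.7 kcal/mol, both in electronic energy in the gas phase. The two sides are then linked by a reaction energy in electronic energy between the separate, relaxed molecules of the two sides at PBE0-D3(BJ)/def2-TZVP//B3LYP-D3(BJ)/def2-SVP in the gas phase that comes to -0.5 kcal/mol.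

The last level differs from the geometry's own in both functional and basis set. On those same structures, the step has a barrier of 18.8 kcal/mol in electronic energy above the separated molecules at ωB97X-D/6-311+G(d,p)//B3LYP-D3(BJ)/def2-SVP in the gas phase. The two sides come with a reaction energy in electronic energy between the separate, relaxed molecules of the two sides at ωB97X-D/6-311+G(d,p)//B3LYP-D3(BJ)/def2-SVP in the gas phase that comes to -1.0 kcal/mol. Set against B3LYP-D3(BJ)/def2-SVP, ωB97X-D/6-311+G(d,p)//B3LYP-D3(BJ)/def2-SVP raises the barrier, counted from the separated molecules, by 6.2 kcal/mol, both in electronic energy in the gas phase.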